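`CCC(C)(C)[C:8]#[CH:9].C1CO[BH:6]O1`

I need C8-B6 and C9-H6 to form and B6-H6 to break in `CCC(C)(C)[C:8]#[CH:9].C1CO[BH:6]O1>>CCC(C)(C)[C:8](=[CH2:9])[B:6]1OCCO1`. I read the left side. C8 is the inner alkyne carbon, and it carries a carbon with two methyl groups and an ethyl group. C9 is the terminal alkyne carbon, with its own hydrogen. B6 lies in a five-membered ring of boron, two oxygens and two carbons, and it carries H6. Now I read the right side. B6 stands on C8, the former H6 stands on C9, and C8-C9 is drawn double where it was drawn triple. As drawn, from left to right, this step is a hydroboration of an alkyne by a free monomeric borane, boron and hydrogen adding to one side over four centres.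

The geometry comes next. I take the saddle point and the minima on both sides as optimised at B3LYP-D3(BJ)/def2-SVP. Every other level is a single point on those geometries. That leaves me three plain questions. How high is the saddle point above the separated molecules at each level? What does the reaction energy come to at each? How far does each single point stand from the geometry's own level?

The level is B3LYP-D3(BJ)/def2-SVP in the gas phase, the energies are given in electronic energy and a barrier is counted from the separated molecules, unless something else is named. I begin where the geometry was found, and the calculation gives a barrier that comes to 29.2 kcal/mol in electronic energy above the separated molecules at B3LYP-D3(BJ)/def2-SVP in the gas phase. I go one basis set along, then one functional along. The first single point returns a barrier that comes to 35.7 kcal/mol in electronic energy above the separated molecules at B3LYP-D3(BJ)/def2-TZVP//B3LYP-D3(BJ)/def2-SVP in the gas phase. The second single point returns a barrier that comes to 28.6 kcal/mol in electronic energy above the separated molecules at PBE0-D3(BJ)/def2-TZVP//B3LYP-D3(BJ)/def2-SVP in the gas phase.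

Now the reaction energies, in the same order. I start from a reaction energy of -50.5 kcal/mol in electronic energy between the separate, relaxed molecules of the two sides at B3LYP-D3(BJ)/def2-SVP in the gas phase. Next I write down a reaction energy of -44.8 kcal/mol in electronic energy between the separate, relaxed molecules of the two sides at B3LYP-D3(BJ)/def2-TZVP//B3LYP-D3(BJ)/def2-SVP in the gas phase. I close this list with a reaction energy of -49.9 kcal/mol in electronic energy between the separate, relaxed molecules of the two sides at PBE0-D3(BJ)/def2-TZVP//B3LYP-D3(BJ)/def2-SVP in the gas phase.

That leaves the shifts of the barrier, one level at a time. With B3LYP-D3(BJ)/def2-SVP as the reference, B3LYP-D3(BJ)/def2-TZVP//B3LYP-D3(BJ)/def2-SVP gives a barrier, counted from the separated molecules, that is 6.5 kcal/mol higher, in electronic energy in the gas phase. I take the remaining level the same way. With B3LYP-D3(BJ)/def2-SVP as the reference, PBE0-D3(BJ)/def2-TZVP//B3LYP-D3(BJ)/def2-SVP moves the barrier, counted from the separated molecules, by no more than 0.6 kcal/mol, in electronic energy in the gas phase: the two values count as about the same.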